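The reaction as drawn is `CC(C)OC[C:9]#[CH:6].C1CO[BH:3]O1>>CC(C)OC/[CH:9]=[CH:6]/[B:3]1OCCO1`. C6 is the end carbon of the triple bond and carries one hydrogen; C9, its neighbour, carries a methylene group, whose oxygen links on to an isopropyl group. Across from them, B3 stands between two ring oxygens and carries H3. Partner A is `[CH:6]#[C:9]COC(C)C`, which bears C6 and C9, and partner B is `[BH:3]1OCCO1`, which bears B3 and H3. The step drawn here, read from left to right, is a hydroboration of an alkyne by a free monomeric borane, boron and hydrogen adding to one side over four centres.

Reading the two sides against each other settles the bookkeeping. C6-B3 forms, C9-H3 forms and B3-H3 breaks, so two bonds form and one breaks; the carbon-carbon link C6-C9, triple on the left, is drawn double on the right. The oxygen-bearing substituent stays on C9 throughout. What the drawing leaves open is the course of these changes. How far has each bond come at the saddle point, and where between the two ends of the path does that point lie? Which partner gives up charge? What does it take in energy to get there, and where does the step end?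

The geometry comes next. The optimised saddle point has 1.77 Å for C6-B3 and 1.70 Å for C9-H3 and 1.26 Å for B3-H3 at the transition state. The path begins with B3-H3 measuring 1.20 Å at the reactant end of the path. It ends with C6-B3 measuring 1.55 Å at the product end of the path and C9-H3 measuring 1.10 Å.

A common scale for the three bonds comes from their bond orders. The bond orders are of Wiberg's kind, in the IAO basis and the charges are IAO charges, at B3LYP-D3(BJ)/def2-SVP. In the calculation, C6-B3 stands at 52% of its change in bond order at the transition state, while C9-H3 stands at 17% of its change in bond order and B3-H3 stands at 30% of its change in bond order. Set side by side, at the transition state, C9-H3 is less advanced than C6-B3, and C6-B3 is further along than B3-H3 at the transition state. For the structure as a whole, on average the three forming and breaking bonds stand at 33% of their change in bond order at the transition state, and the saddle point is early. The path runs in one stage, with a synchronicity of 0.71 at the transition state.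

Charge moves between the two molecules on the way to this structure: partner A has given up 0.21 e of charge at the transition state, and partner B has taken up 0.21 e of charge at the transition state. On the orbital side, the gap from the HOMO of partner A to the LUMO of partner B at B3LYP-D3(BJ)/def2-SVP, 8.0 eV, is smaller than the gap from the HOMO of partner B to the LUMO of partner A at B3LYP-D3(BJ)/def2-SVP, 8.4 eV.

Now the height of the climb. What follows is electronic energy at ωB97M-V/def2-TZVP on geometries from B3LYP-D3(BJ)/def2-SVP in the gas phase, with each barrier counted from the complex of the two partners, wherever nothing else is named. For this step the calculation gives a 39.0 kcal/mol barrier above the complex of the two partners, in electronic energy at ωB97M-V/def2-TZVP//B3LYP-D3(BJ)/def2-SVP in the gas phase. Bending the two partners into their saddle-point shapes carries separate costs: the electronic distortion energy of partner B at B3LYP-D3(BJ)/def2-SVP in the gas phase, 27.4 kcal/mol, is larger than that of partner A, 9.1 kcal/mol. The step closes with a reaction energy of -42.7 kcal/mol between the minima at the two ends of the path, in electronic energy at ωB97M-V/def2-TZVP//B3LYP-D3(BJ)/def2-SVP in the gas phase.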